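In the reaction `CC1(C)[C@@H](CCN(C[CH:3]=[CH2:1])C1)CNCc1c(Cl)nc2ccccc2c1.C1CC(CCC1)[C:9]#[N+:5][O-:8]>>[C:9]1(C2CCCCC2)=[N:5][O:8][C@@H:3](CN2CC(C)([C@@H](CC2)CNCc2c(Cl)nc3c(c2)cccc3)C)[CH2:1]1`, C1 is the terminal methylene end of the substrate's alkene. C3, its partner in the double bond, carries the methylene group that ties it to the ring nitrogen, and no other substituent stands on the alkene. In the cyclohexyl nitrile oxide, C9 bears the cyclohexyl ring and is triply bonded to N5, which carries a formal positive charge; N5 is bonded to O8, which carries a formal negative charge. Read left to right, the step is a cycloaddition of a nitrile oxide to a terminal alkene. Between the two sides of the arrow, C1-C9 forms, C3-O8 forms, C1-C3 falls to a single bond and C9-N5 drops to a double bond. The product carries a new five-membered ring. Geometries and energies were produced by a neural network potential named OrbMol v2. The potential was trained to match ωB97M-V with def2-TZVPD. A small network taught on like steps at the potential's target DFT level corrected geometries and energies alike.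

How long are the two forming bonds at the saddle point? The optimised structure shows lengths of 2.16 Å for C1-C9 and 2.28 Å for C3-O8 at the saddle. Beside these stand C1-C9 measuring 1.51 Å in the path's last minimum and C3-O8 measuring 1.45 Å at the product end of the path. GFN2-xTB supplied both the charges and the Wiberg bond orders. What bond order does each new bond have at the saddle point, and what of C1-C3, C9-N5 and N5-O8? The new bonds appear as C1-C9 with a bond order of 0.28 at the saddle and C3-O8 with a bond order of 0.19. The saddle point also shows C1-C3 with a bond order of 1.69, C9-N5 with a bond order of 2.09 and N5-O8 with a bond order of 1.35. In which direction does charge move between the partners? In the calculation, the substrate has given up electron density at the transition state, and the cyclohexyl nitrile oxide has taken up electron density at the saddle point.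

How high is the step, and where does it finish? Gas-phase electronic energy is meant, counted from the partners' complex. The climb comes out as a 20.8 kcal/mol barrier. For the step as a whole, the computation shows a -38.4 kcal/mol reaction energy between the minima at either end. A single conformer and arrangement of the partners was followed, and a lower one is not ruled out.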